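How high is the barrier for joining `C[C:9](=[O:4])O` and `[CH2:8]=[CH:5]O` into `C[C@@]1(O)OC[C@H]1O`, and how far does the number differ from level to level?

At the saddle point the reacting atoms C9, O4, C8 and C5 form a ring of four atoms. Two bonds form, C9-C5 and O4-C8. In the drawn structures, C5-C8 drops to a single bond, and C9-O4 drops to a single bond. C9 keeps its methyl and hydroxyl groups, C5 keeps its hydroxyl group, and C8 becomes a methylene group. The product, as drawn, holds a ring of four atoms with one oxygen in it.

The saddle point and the minima on both sides were optimised at B3LYP-D3(BJ)/def2-SVP in the gas phase. Every other level here is a single point on those geometries. Two questions stay open: what barrier does each level give, and what shift separates each from the level of the geometry?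

Throughout, energies are given in electronic energy at B3LYP-D3(BJ)/def2-SVP in the gas phase, unless something else is named, and a barrier is counted from the separated molecules. The level of the geometry itself yields a 69.4 kcal/mol barrier in electronic energy above the separated molecules at B3LYP-D3(BJ)/def2-SVP in the gas phase.

The next level keeps the basis set and leaves out the dispersion term. On the same structures, the calculation arrives at a 74.4 kcal/mol barrier in electronic energy above the separated molecules at B3LYP/def2-SVP//B3LYP-D3(BJ)/def2-SVP in the gas phase. What is the contribution of the dispersion term to this barrier? At B3LYP-D3(BJ)/def2-SVP, in electronic energy, the D3(BJ) dispersion term lowers the barrier, counted from the separated molecules, by 5.0 kcal/mol.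

One level remains, with a functional and a basis set of its own. Its single point on those structures comes to a 71.0 kcal/mol barrier in electronic energy above the separated molecules at ωB97M-V/def2-TZVP//B3LYP-D3(BJ)/def2-SVP in the gas phase. And the shift against the level of the geometry? Going from B3LYP-D3(BJ)/def2-SVP to ωB97M-V/def2-TZVP//B3LYP-D3(BJ)/def2-SVP, in electronic energy in the gas phase, raises the barrier, counted from the separated molecules, by 1.6 kcal/mol.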